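Let us put on the board what the forecaster could see, and what it could not. It had the drawn structures, the list of bonds that change, the method and the medium. It had no energy, no length and no bond order from the calculation.

The reactant is `N[C@@H:7]1[CH2:4][N:3](O)[C:1]1=O`, a four-membered ring made of C7, C1, N3 and C4. C7 carries the amino group, C1 carries the carbonyl oxygen, N3 carries the hydroxy group, and C4 is a methylene. With the labels in place the step reads `N[C@H:7]1[C:1](=O)[N:3](O)[CH2:4]1>>N[CH:7]=[CH2:4].O=[C:1]=[N:3]O`. Two ring bonds that lie opposite each other are involved: C7-C1 breaks and C4-N3 breaks. The other two ring bonds stay. C7-C4 rises to a double bond in `C=CN`, and N3-C1 rises to a double bond in `O=C=NO`. No new bond is made between atoms that were apart.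

Now the reasoning from the structures alone. The forecaster reasoned that a thermal fragmentation through four centres has no easy orbital route, so the barrier should be high. On the two lengths, the forecaster argued that the amino group could feed its lone pair toward C7 as C7-C1 stretches, and that the carbonyl side could take up the electron pair left at C1. It reasoned that C4, a bare methylene, has nothing to support positive character, so C4-N3 should be the shorter of the two stretched bonds. The forecaster pictured both bonds as stretched beyond single-bond values yet still some way from separation, with the new pi bonds only partly made. From that it judged that the transition state would sit in the middle of the path.

We turn to the optimised structures, bond by bond. We take the bond next to the amino group as our starting point. In the ring the calculation has a C7-C1 distance of 1.56 Å at the reactant end of the path. At the saddle point we find a C7-C1 distance of 1.75 Å at the transition state. The forecast of 2.20 Å for C7-C1 was 0.45 Å too long.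

Across the ring is the bond between the methylene carbon and the nitrogen that bears the hydroxy group. The optimised reactant shows a C4-N3 distance of 1.46 Å at the reactant end of the path. The saddle point has a C4-N3 distance of 2.35 Å at the transition state. On this length, the forecast of 2.05 Å for C4-N3 was 0.30 Å too short.

Lengths are one ruler, and bond orders are another. A word on definitions: the bond orders are of Wiberg's kind, in the IAO basis and the charges are IAO charges, at B3LYP-D3(BJ)/def2-SVP. By that ruler the bond order of C4-N3 at the transition state, 0.24, is smaller than that of C7-C1, 0.58. The two ring bonds that stay show a bond order of 1.25 for C7-C4 at the transition state and a bond order of 1.35 for N3-C1. In terms of progress, C7-C1 stands at 35% of its change in bond order, while C4-N3 stands at 75% of its change in bond order. The saddle point itself is identified by a single imaginary frequency of 325i cm-1.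

Where along the path does that place the saddle point? Averaged, the two breaking bonds have made 55% of their change in bond order on average at the transition state. As to the position, the blind forecast that the transition state would be central holds: the saddle point is central.

The remaining question is how high the climb is. For the energies our convention is this: barriers are counted from the minimum at the reactant end of the path; unless something else is named they are given in electronic energy, in the gas phase, at ωB97M-V/def2-TZVP//B3LYP-D3(BJ)/def2-SVP. The path from ring to fragments passes over a 48.5 kcal/mol barrier in electronic energy above the minimum at the reactant end of the path at ωB97M-V/def2-TZVP//B3LYP-D3(BJ)/def2-SVP in the gas phase. For the height, the blind forecast of 41.0 kcal/mol for the barrier in electronic energy above the minimum at the reactant end of the path at ωB97M-V/def2-TZVP//B3LYP-D3(BJ)/def2-SVP in the gas phase was 7.5 kcal/mol too low.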